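Look at the groups on the reacting atoms in `C=[C:4]([N:5]=[C:1](N)N)[N:3](C)N>>C=[C:4]=[N:5][C:1](N)(N)[N:3](C)N`: two amino groups on C1, a methylene end on C4, and a methyl group and an amino group on N3. A carbon-nitrogen bond forms, a carbon-nitrogen bond breaks, a carbon-nitrogen single bond becomes a double bond and a carbon-nitrogen double bond becomes a single bond: this pattern the step shares with the other members of its class, steps that start from one molecule, all from a public data set, all recomputed at one level. The class takes in which changing bonds share an atom and leaves out all else in a structure; in size the members go up to 10 non-hydrogen atoms. What do you have at the start? One open-chain molecule, and C4 is its hub: it holds the methylene end by a double bond and has two nitrogens as its further neighbours, N3 and N5. N5 links C4 to C1 and is joined to C1 by a double bond, which makes C1 and its three nitrogens a guanidine unit. N3 and its amino group form a hydrazine unit. How many bonds form and how many break? One of each: N3-C1 forms and N3-C4 breaks. Two further bonds change their order: C1-N5 drops to a single bond, and C4-N5 rises to a double bond. And at the saddle point? There C1, N5, C4 and N3 form a ring of four atoms. What is new in the product? C4 now bears two double bonds, one to the methylene carbon and one to N5, and C1 now bears four nitrogens, each by a single bond. Both barriers count from the minimum at the reactant end of the path, at B3LYP-D3(BJ)/def2-SVP in the gas phase, with geometries and harmonic frequencies of that level; in this class one molecule passes through the saddle point. Vibrations keep half a quantum each even at absolute zero: the zero-point energy; its change on the way to the saddle point goes into the barrier. This step's barrier is 57.4 kcal/mol in electronic energy and 55.4 kcal/mol with zero-point energy: a correction of -2.0 kcal/mol. Counted over 99 of the class's steps, the correction has a median of -1.6 kcal/mol; the middle four fifths reach from -2.5 kcal/mol to -0.8 kcal/mol; the step told here lies inside that range. A margin of 0.9 kcal/mol around the electronic barrier less 1.6 kcal/mol took in at least four in five of these steps: keep it for a further step. What the median correction gives here, 55.8 kcal/mol, misses the computed 55.4 kcal/mol by 0.4 kcal/mol: inside the margin.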